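Let us put the structures on the board and begin where the forecaster began. The forecaster thought of a ring coming apart in a single act into two fragments. The starting material is `C[C@@H:2]1[C:8](=O)O[CH2:5][C:1]1=O`, a five-membered ring that holds an ester group at C8 and a ketone at C1, with a methyl group on C2 and a methylene at C5. The products are `C[CH:2]=[C:1]=O` and `O=[C:8]1O[CH2:5]1`. Reading the drawings, C2-C8 breaks, C5-C1 breaks, and C5-C8 forms, so the methylene carbon leaves the ketone carbon and ends up on the ester carbon, inside a three-membered ring. C2 and C1 stay joined and leave as one fragment with the former ketone oxygen.

What did the forecaster make of this? The forecaster judged the small ring with its carbonyl group to be a costly product, so it expected the reaction to be strongly uphill. It reasoned that the transition state should therefore look like the products. The forecaster argued that two bonds would have to be largely broken and a difficult bond substantially made before the system could relax, so it expected a very high barrier. On the geometry, the forecaster thought that C2-C8 should be the more advanced of the two breaks, since that bond would release the free end of the ketene. It expected C5-C1 to be somewhat less stretched, because C5 would have to stay close in order to reach C8. Both breaking bonds should be long in its estimate.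

Now we go through the saddle point, bond by bond. At the transition state the reacting atoms C1, C2, C8 and C5 form a ring of four atoms. We start with the bond between the methine carbon and the ester carbon. The optimised structures show C2-C8 measuring 1.52 Å at the reactant end of the path, and then C2-C8 measuring 1.67 Å at the transition state. The forecast of 2.25 Å for C2-C8 came out 0.58 Å too long.

Next we look at the bond that ties the methylene to the ketone carbon. Here we find C5-C1 measuring 1.53 Å at the reactant end of the path and C5-C1 measuring 2.50 Å at the transition state. For this distance, the forecast of 2.05 Å for C5-C1 came out 0.45 Å too short.

The bond that closes the three-membered ring deserves a look as well. In the calculation we have C5-C8 measuring 1.62 Å, against C5-C8 measuring 1.45 Å at the product end of the path.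

Lengths are one measure, and bond orders are another. A word on conventions: charges are IAO charges and bond orders are Wiberg bond orders in the IAO basis, at B3LYP-D3(BJ)/def2-SVP. On that scale, C5-C1 has covered 87% of the way to its product bond order at the transition state, and C5-C8 has covered 70% of the way to its product bond order. For the remaining bond, C2-C8 has covered 28% of the way to its product bond order. The bond that stays in the ketene fragment appears as C2-C1 with a bond order of 1.19. As an overall figure, the three forming and breaking bonds have made 62% of their change in bond order on average. Where the saddle point lies on the path: the blind forecast that the transition state would be late holds: this is a late transition state.

We can also ask what the atoms are doing as they cross the top. The vibrational analysis returns a single imaginary frequency of 582i cm-1. In that motion C5-C8 makes up 40% of the stretching of the three forming and breaking bonds in the imaginary mode, and C5-C1 makes up 33% of the stretching of the three forming and breaking bonds in the imaginary mode.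

What remains is the energy, and we need a convention on the board for it. We write it once: unless something else is named, an energy here is an electronic energy at ωB97M-V/def2-TZVP on geometries from B3LYP-D3(BJ)/def2-SVP in the gas phase, and a barrier is counted from the minimum at the reactant end of the path. For the two ends of the path, the calculation gives a reaction energy in electronic energy between the minima at the two ends of the path at ωB97M-V/def2-TZVP//B3LYP-D3(BJ)/def2-SVP in the gas phase that comes to 59.8 kcal/mol. The climb to the four-membered saddle point comes out as a 98.1 kcal/mol barrier in electronic energy above the minimum at the reactant end of the path at ωB97M-V/def2-TZVP//B3LYP-D3(BJ)/def2-SVP in the gas phase. On the height, the blind forecast of 72.0 kcal/mol for the barrier in electronic energy above the minimum at the reactant end of the path at ωB97M-V/def2-TZVP//B3LYP-D3(BJ)/def2-SVP in the gas phase came out 26.1 kcal/mol too low.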